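I start at the reactant end of the path, with two molecules on the page. Here is the step as drawn: `CC[C:1]#[N+:5][CH2-:8].C[C:2]#[C:9]c1cc(F)cc(F)c1>>CC[C:1]1=[N:5][CH2:8][C:2](C)=[C:9]1c1cc(F)cc(F)c1`. As drawn, from left to right, this step is a 1,3-dipolar cycloaddition of a nitrile ylide to an alkyne.

I take the nitrile ylide. C8 is a methylene end with a formal minus charge. N5 holds the formal plus charge and sits between C8 and C1. C1 is triply bonded to N5 and carries the ethyl group. That gives me a three-atom chain: C1, N5, C8. Now the alkyne. C9-C2 is the triple bond. C2 carries a methyl group. C9 carries an aryl ring with two fluorine atoms, each meta to C9.

Now the right side. C1-C9 forms. C8-C2 forms. So C1 and C8, the two ends of the chain, each gain a carbon partner from the alkyne. The drawn product holds a five-membered ring with one nitrogen in it. Its members run C1, N5, C8, C2, C9 and back to C1. C9-C2 is drawn triple on the left and double on the right. C1 is drawn double to N5 on the right. The formal charges are gone on the right. The ethyl group stays on C1, the methyl group on C2, the aryl ring on C9, and C8 keeps both hydrogens. That settles what the drawing tells me. The rest I take from the calculation.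

I fix the terms now. Here the level is B3LYP-D3(BJ)/def2-SVP in the gas phase, energies are told in electronic energy and a barrier is measured from the complex of the two partners, save where something else is named. By bond order is meant the Wiberg bond order in the IAO basis, by charge the IAO charge.

I watch two pairs of atoms on the climb: C1 with C9, and C8 with C2. 24% of the way along the stretch of the path in which the bonds change, the electronic energy at B3LYP-D3(BJ)/def2-SVP in the gas phase lies 12.2 kcal/mol above the complex of the two partners; C1-C9 measures 2.51 Å (bond order 0.13), C8-C2 measures 2.51 Å (0.19).

Where does the transition state lie? The transition state comes at 27% of the stretch of the path in which the bonds change. How high does it stand? The calculation gives a barrier that comes to 12.3 kcal/mol in electronic energy above the complex of the two partners at B3LYP-D3(BJ)/def2-SVP in the gas phase. Right beside it stands a barrier that comes to 13.2 kcal/mol in electronic energy above the complex of the two partners at ωB97M-V/def2-TZVP//B3LYP-D3(BJ)/def2-SVP in the gas phase. How far have the forming bonds come at that point? At the transition state the two forming bonds stand, on average, at 18% of their change in bond order; under 40% counts as early and over 60% as late, so it is early; the per cent of the stretch measures something else, the place on the way. The path has a single stage.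

Next I read C1-C9 and C8-C2 again. 97% of the way along the stretch of the path in which the bonds change, the electronic energy at B3LYP-D3(BJ)/def2-SVP in the gas phase lies 58.8 kcal/mol below the complex of the two partners; C1-C9 measures 1.67 Å (bond order 0.95), C8-C2 measures 1.53 Å (0.99). From the point at 97% of that stretch the energy has 24.4 kcal/mol yet to fall to the minimum at the product end of the path. For the whole step I have a reaction energy that comes to -83.2 kcal/mol in electronic energy between the minima at the two ends of the path at B3LYP-D3(BJ)/def2-SVP in the gas phase.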